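At the reactant end of the path no bond has started to change, and the molecule there is a cyclopentadiene carrying one aryl group, `Fc1ccccc1[C@@H:7]1[CH:5]=[CH:1][CH:4]=[CH:9]1`. Read the ring atom by atom. C7 is the saturated ring carbon: it holds the hydrogen H7 and the aryl group, and it is joined to C5 and C9. From C5 the ring runs on through C1 and C4 to C9 and back to C7, five carbons in all. C5-C1 and C4-C9 are the two double bonds of the ring, and C1-C4 is the single bond that links them. C5, C1, C4 and C9 each carry one hydrogen. The aryl group is an ortho-fluorophenyl ring: the fluorine stands on the benzene carbon right next to the one bonded to C7, and it is the one atom in the molecule that is neither carbon nor hydrogen.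

The step as drawn is `Fc1ccccc1[C@@H:7]1[CH:5]=[CH:1][CH:4]=[CH:9]1>>Fc1ccccc1[C:7]1=[CH:5][CH:1]=[CH:4][CH2:9]1`. The step drawn here, read from left to right, is a [1,5]-sigmatropic hydrogen shift.

Now go through the change with the moving hydrogen in view. In the reactant C5 and C9 are the two ring carbons bonded to C7, and in this step H7 goes to C9. H7-C7 breaks. H7-C9 forms. The hydrogen therefore ends up on the ring neighbour of the carbon that held it, and C9 becomes the saturated ring carbon, with two hydrogens. The double bonds of the ring move round with it: C7-C5 rises to a double bond, and C1-C4 rises to a double bond, while C5-C1 drops to a single bond and C4-C9 drops to a single bond. That makes one bond formed, one broken and four changed in order. The molecule at the other end is `Fc1ccccc1[C:7]1=[CH:5][CH:1]=[CH:4][CH2:9]1`, an isomer of the reactant and again a cyclopentadiene. Its aryl group now sits on a doubly bonded ring carbon, C7, directly beside the saturated carbon C9. The carbon that gives up the hydrogen is thus the one bearing the aryl group, and the carbon that takes it bears a plain hydrogen. The fluorophenyl group rides along on C7 from one end of the path to the other, its fluorine still on the carbon next to the point of attachment.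

Energies are electronic, at B3LYP-D3(BJ)/def2-SVP in the gas phase, counted from the minimum at the reactant end of the path; how far a bond has come means the share made of its change in Wiberg bond order between the path's two ends. This step's barrier is 22.4 kcal/mol and its reaction energy -7.0 kcal/mol. The saddle point has H7-C9 at 1.33 Å (bond order 0.41) and H7-C7 at 1.30 Å (bond order 0.45). 47%: so far, on the mean, the two forming and breaking bonds have come at the saddle point; over 508 steps of the class, computed alike, the median is 49%, and the middle eight tenths run from 47% to 51%: this step lies at the lower edge of that span, within a point of its end. These steps split at their median reaction energy, -3.4 kcal/mol: the half with the lower reaction energies has its saddle points at a median of 49%, the other half at 50%: within a point of each other: in this class the two halves do not part; this step is of the half with the lower reaction energies. Its class beside two others computed alike, in the order of their median reaction energies; each gives that median and the median of how far the bonds have come at the saddle points: 78 steps of the kind a Diels-Alder reaction with an alkyne as the dienophile: -54.9 kcal/mol, 29%; 251 steps of the kind a [2+2] cycloaddition of two ketenes to a 4-alkylidene beta-lactone (the diketene type): -30.8 kcal/mol, 33%; this step's own class, 508 steps: -3.4 kcal/mol, 49%. On a next step of this step's class allow for 2 points to either side of the class's median: eight of ten or more of its steps lie within that.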